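In `CCOc1cc[c:9]([O:6]/[C:4](C(F)(F)F)=[N:5]/C)cc1>>CCOc1cc[c:9]([N:5](C)[C:4](C(F)(F)F)=[O:6])cc1` the bond to be made is C9-N5 and the bond to be broken is C9-O6. The step drawn here, read from left to right, is a Chapman rearrangement. The reactant is an aryl imidate. Its six-membered benzene ring carries an ethoxy group on one carbon and, on the opposite ring carbon C9, the oxygen atom O6. O6 links C9 to C4, and C4 bears a trifluoromethyl group and a double bond to N5. N5 carries a methyl group as its one further substituent. In the reactant the way from C9 to N5 runs through O6 and C4, so two atoms stand between the pair that has to join. One neutral molecule stands on each side of the arrow, and the two are isomers. C9-O6 breaks and C9-N5 forms, so the aryl group passes from oxygen to nitrogen. The atom on C9 outside the ring is thus an oxygen on the left of the arrow and a nitrogen on the right. In the same step, O6-C4 rises to a double bond and C4-N5 drops to a single bond. The ethoxy group stays on the ring, the methyl group on N5 and the trifluoromethyl group on C4, and the benzene ring stays intact as drawn. The product is a tertiary amide: O6 is now the carbonyl oxygen on C4, and N5 bears the aryl ring, the methyl group and C4. Barriers from the reactant at its lowest located minimum, in electronic energy, in the gas phase, on geometries optimised at B3LYP-D3(BJ)/def2-SVP. -0.7 kcal/mol: by so much this step's barrier moves from B3LYP/def2-SVP, 46.5 kcal/mol, to B3LYP-D3(BJ)/def2-SVP, 45.8 kcal/mol. Its class, 102 steps computed alike, has a median of -0.3 kcal/mol for that change, with eight of ten from -1.2 kcal/mol to +0.2 kcal/mol: this step lies inside that span. A small median move, -0.3 kcal/mol: on a next step of this class computed alike allow for 0.9 kcal/mol around the barrier at B3LYP/def2-SVP with the median added: so near the sum came to the barrier at B3LYP-D3(BJ)/def2-SVP in eight of ten or more of these steps. On this step itself 46.5 kcal/mol with the median added gives 46.2 kcal/mol, 0.4 kcal/mol from the 45.8 kcal/mol at B3LYP-D3(BJ)/def2-SVP: within that allowance.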